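I begin with what the forecaster could see: the two reactants, the two products, and the bonds that change. It saw no energy, no length, no bond order. I put myself in the same seat and read the drawings.

The reactants are `O[CH2:8][NH2:3]` and `[H]/[N:6]=[C:7](\C)C(=C)C`. The products are `[H]/[N:3]=[CH:8]\O` and `C=C(C)[CH:7](C)[NH2:6]`. In the one reactant, C8 bears a hydroxyl group, H8 and N3, and N3 bears H3. In the other reactant, N6 is doubly bonded to C7, and C7 bears a methyl group and an isopropenyl group. Now I set reactants and products side by side. C8-H8 breaks. N3-H3 breaks. H8-C7 forms. H3-N6 forms. C8-N3 rises to a double bond. C7-N6 drops to a single bond. Two hydrogens change partner, and the six reacting atoms C8, H8, C7, N6, H3 and N3 close a ring at the transition state.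

What did the forecaster make of this? The forecaster reasoned that one carbon-nitrogen double bond is traded for another, so that the two sides should lie close in energy. The forecaster thought that oxygen donation would help the new imine. It reasoned that the lost conjugation would cost the acceptor a like amount. From that balance it expected a central transition state.

On the barrier, the forecaster argued that the oxygen lone pair next to C8 would steady the positive charge left by a departing hydride. It thought that the substituted C7 would be a reluctant acceptor. It expected attraction between the two reactants to pull the figure down, and it guessed a value at the low side of what it thought usual for such uncatalysed transfers.

On H3, the forecaster reasoned that hydrogen should shift easily between two nitrogen atoms. It expected N6 to turn basic as hydride reaches C7. It thought that N3 would give up H3 only once the hydride had largely gone. So it expected H3 to sit somewhat closer to N3 than to N6.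

That is the forecast. I commit to it and turn to the calculation.

The RGD1 data set gives the saddle point and the energies: electronic energies at B3LYP-D3/TZVP in the gas phase, each side as the set optimised it, each molecule on its own. Ours, on the set's geometries, are the bond orders (Wiberg, IAO basis) and the IAO charges, at B3LYP-D3(BJ)/def2-SVP. The set assigned the saddle point to this reaction with a trained classifier, and it reports no path followed from it at a DFT level.

I take the proton side of the ring to begin with. The saddle point has N3-H3 measuring 1.34 Å at the transition state. Against that length, the forecast of 1.22 Å for N3-H3 was 0.12 Å too short, which counts as a hit. Its counterpart on the acceptor nitrogen is H3-N6 measuring 1.25 Å. The forecast of 1.37 Å for H3-N6 was 0.12 Å too long, which counts as a hit. But the guess that H3 would sit closer to N3 does not hold: it sits closer to N6.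

Next the carbon side of the ring. Here I find C8-H8 measuring 1.32 Å and H8-C7 measuring 1.42 Å.

Lengths are one reading. Bond orders are another. For the two forming bonds, the bond order of H3-N6 at the transition state, 0.50, is larger than that of H8-C7, 0.41. For the two breaking bonds, the bond order of C8-H8 at the transition state, 0.51, is larger than that of N3-H3, 0.42. The two carbon-nitrogen bonds of the ring show C8-N3 with a bond order of 1.32 at the transition state and C7-N6 with a bond order of 1.33.

How far has each bond come? On the hydride pair: C8-H8 stands at 45% of its change in bond order, and H8-C7 stands at 44% of its change in bond order. On the proton pair: N3-H3 stands at 55% of its change in bond order, and H3-N6 stands at 54% of its change in bond order. By this measure the proton is ahead, so the guess that N3 would give up H3 only once the hydride had largely gone does not hold. On average the four forming and breaking bonds stand at 50% of their change in bond order. The same bond orders yield a synchronicity of 0.93 at the transition state. Where the saddle point sits between the two sides: the blind forecast that the transition state would be central holds: this is a central transition state.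

Now the energies. Between reactants and products the data set has a 0.6 kcal/mol reaction energy. For the back reaction there is a reverse barrier above the separate products that comes to 40.0 kcal/mol. In the forward direction the saddle point stands for a 40.5 kcal/mol barrier above the separate reactants. On that height, the blind forecast of 22.0 kcal/mol for the barrier was 18.5 kcal/mol too low.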